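Student: My notes give several numbers for the barrier of one reaction, and all of them are called correct. What is "the barrier", then?

Tutor: Begin with the ring of atoms in which the bonds change, and take a real case: `C1C[N+:8]([O-:5])=[CH:1]C1.C/[CH:3]=[N:7]/C>>C[C@H:3]1[C@@H:1]2CCC[N:8]2[O:5][N:7]1C`. Five atoms make up that ring. C1, N8 and O5 come from the cyclic partner, `[O-:5][N+:8]1=[CH:1]CCC1`, while C3 and N7 come from the open-chain partner, `C/[CH:3]=[N:7]/C`. Two bonds form, C1-C3 and O5-N7. C1-N8 drops to a single bond, and C3-N7 drops to a single bond. The five atoms then stand as a new ring in the product.

The step drawn here, read from left to right, is a 1,3-dipolar cycloaddition of a nitrone to an imine. This way round is computed here as a rival to the other one; whether partners of these two kinds take it in an experiment is not said here.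

Now the open questions. How high does the saddle point lie? From what is its height counted? And in which kind of energy?

Take one convention to begin with: the level is ωB97M-V/def2-TZVP//B3LYP-D3(BJ)/def2-SVP in the gas phase and the energies are given in electronic energy, unless something else is named; a barrier is counted from the separated molecules. On that footing the calculation gives a 28.3 kcal/mol barrier in electronic energy above the separated molecules at ωB97M-V/def2-TZVP//B3LYP-D3(BJ)/def2-SVP in the gas phase. Now walk through the kinds of energy, keeping the saddle point and the starting point in place. Zero-point energy is the next rung, and it brings a 30.1 kcal/mol barrier in electronic energy with zero-point energy above the separated molecules at ωB97M-V/def2-TZVP//B3LYP-D3(BJ)/def2-SVP in the gas phase. Enthalpy comes next, with a 29.1 kcal/mol barrier in enthalpy above the separated molecules at ωB97M-V/def2-TZVP//B3LYP-D3(BJ)/def2-SVP in the gas phase.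

The rung after that is the quantity that enters the rate of a step: the reversible work of carrying a mole of the starting state up to the transition state at fixed temperature and pressure. Its plainest form here is a 43.2 kcal/mol barrier in free energy (harmonic, 1 atm) above the separated molecules at ωB97M-V/def2-TZVP//B3LYP-D3(BJ)/def2-SVP in the gas phase. The treatment of the low modes is the next thing to vary, and it leads to a 43.6 kcal/mol barrier in free energy (low modes after Grimme, 1 atm) above the separated molecules at ωB97M-V/def2-TZVP//B3LYP-D3(BJ)/def2-SVP in the gas phase. The standard state is the last thing to vary on this ladder. The harmonic treatment then comes to a 41.3 kcal/mol barrier in free energy (harmonic, 1 M) above the separated molecules at ωB97M-V/def2-TZVP//B3LYP-D3(BJ)/def2-SVP in the gas phase. The treatment after Grimme comes to a 41.7 kcal/mol barrier in free energy (low modes after Grimme, 1 M) above the separated molecules at ωB97M-V/def2-TZVP//B3LYP-D3(BJ)/def2-SVP in the gas phase.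

Student: All of those start from the separated molecules. Is there another place to start?

Tutor: There is. The two partners can sit together as a complex, and that complex is the minimum at the reactant end of the path. The same saddle point then stands as a 35.1 kcal/mol barrier in electronic energy above the complex of the two partners at ωB97M-V/def2-TZVP//B3LYP-D3(BJ)/def2-SVP in the gas phase. Its counterpart among the free energies is a 38.0 kcal/mol barrier in free energy (low modes after Grimme, 1 atm) above the complex of the two partners at ωB97M-V/def2-TZVP//B3LYP-D3(BJ)/def2-SVP in the gas phase.

How far apart do the two zeros lie? Counted from the complex of the two partners the barrier in electronic energy at B3LYP-D3(BJ)/def2-SVP in the gas phase is 9.4 kcal/mol higher than counted from the separated molecules. Keep basis-set superposition in mind: with a double-zeta basis, partners that sit close use each other's basis functions, so the complex and the saddle point both come out a few kcal/mol too low relative to the separated molecules.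

Where does the step lead? It ends at `C[C@H]1[C@@H]2CCCN2ON1C`. The calculation arrives at a reaction energy of 10.7 kcal/mol in electronic energy between the minima at the two ends of the path at ωB97M-V/def2-TZVP//B3LYP-D3(BJ)/def2-SVP in the gas phase. The path also has a reaction energy of 16.9 kcal/mol in electronic energy between the minima at the two ends of the path at B3LYP-D3(BJ)/def2-SVP in the gas phase.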